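Look at the groups around the reacting atoms in this step: `CCOC(=O)C[C:6](CC(=O)OCC)=[O+:5][O-:8]>>CCOC(=O)C[C:6]1(CC(=O)OCC)[O:5][O:8]1`. The step drawn here, read from left to right, is a closure of a carbonyl oxide to a dioxirane.

What sits on C6? Two methylene groups, and each methylene carries an ethyl ester through its carbonyl carbon. The two arms are drawn alike, so C6 bears the same substituent twice. What is its third partner on the left? O5, joined to C6 by a double bond. O5 carries a formal positive charge, and O8, bonded to O5 at the end of the chain, carries a formal negative charge. The molecule on the left is the carbonyl oxide: an open chain of C6, O5 and O8, with two opposite formal charges on a molecule that is neutral overall.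

What do you find on the right? The dioxirane, and you will see no formal charge on any of its atoms. It holds a three-membered ring of one carbon and two oxygens. Which bond is new? C6-O8 forms, joining the end of the chain to the carbon. Which bond is gone? None is drawn as broken, but C6-O5 drops to a single bond. Now count the partners of O8: it has one bond on the left and two on the right. And C6? You find four single bonds there, to the two methylene carbons, to O5 and to O8.

The two levels differ in how the energy is computed, not in the structures: the geometries are those of B3LYP-D3(BJ)/def2-SVP; the energies are electronic, in the gas phase; a reaction energy is the difference between the reactant and the product, each at its lowest located minimum. The reaction energy of this step is -17.9 kcal/mol at B3LYP-D3(BJ)/def2-SVP, -17.4 kcal/mol at B3LYP-D3(BJ)/def2-TZVP, a shift of +0.5 kcal/mol. Among the 32 steps counted for this class, the median shift is +2.0 kcal/mol and eight of ten fall between +1.1 kcal/mol and +2.6 kcal/mol; this step is among those counted and lies under that span. For a further step of this class, the class's rule gives that step's reaction energy at B3LYP-D3(BJ)/def2-TZVP as the one at B3LYP-D3(BJ)/def2-SVP plus 2.0 kcal/mol, allowing 0.9 kcal/mol, as far as that span reaches from the median; such a margin covers the move from one level to the other and says nothing of the error left at the second. Applied to this step, the rule turns -17.9 kcal/mol into -15.9 kcal/mol (plus 2.0 kcal/mol), against -17.4 kcal/mol at B3LYP-D3(BJ)/def2-TZVP; the difference, 1.5 kcal/mol, is outside the margin; if the 2.0 kcal/mol is left out, the gap comes to 0.5 kcal/mol, which is less: this step fares better without the rule.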